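The drawn structures are `[CH:3](/c1ccc(OC)cc1)=[CH:2]\[C:8](=[O:9])c1cc2c(cc(cc2)OC)oc1=O.OCC[S-:6]>>c1c2oc(c(/[C:8]([O-:9])=[CH:2]/[C@H:3](c3ccc(OC)cc3)[S:6]CCO)cc2ccc1OC)=O`. In the substrate, C3 carries a methoxyphenyl ring and is double-bonded to C2. C2 is joined to the carbonyl carbon C8, which bears O9 and a methoxy-substituted coumarin ring. In the hydroxyethanethiolate, S6 bears the negative charge, and a two-carbon chain links it to a hydroxyl group. Between the two sides, C3-S6 forms, C3-C2 falls to a single bond, C2-C8 becomes double and C8-O9 falls to a single bond. In the product, O9 bears the negative charge.

Read left to right, the step is a conjugate addition of a thiolate to an unsaturated carbonyl compound.

The forecaster was given the drawings, the bonds that change, the method and the questions, but no number. The forecaster reasoned that a single anion in the gas phase should meet a small intrinsic barrier. It expected the methoxyphenyl ring to donate into the alkene and make C3 less electrophilic. It thought that losing that ring's conjugation would raise the barrier as well. The forecaster argued that the coumarin ring on the acyl group should make the enone unusually electrophilic and should stabilize the enolate. The thiolate was thought to be a soft, polarizable and good nucleophile. The forecaster judged that the pendant hydroxyl group should add slightly to the barrier through its interaction with sulfur. It pictured sulfur possibly lying near the coumarin ring in the reactants, with some reorganization needed to reach C3. The forecaster inferred a barrier height from these influences. The forecaster expected the forming C3-S6 bond to remain long at the saddle point, because sulfur contacts should be long at such points.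

The energies and structures come from a neural network potential, OrbMol v2. The potential mimics ωB97M-V/def2-TZVPD. A small network taught on like steps at the potential's target DFT level corrected both geometries and energies. Barriers are counted from the complex of both partners, in gas-phase electronic energy. For the height of the saddle point, the calculation finds an activation barrier of 1.3 kcal/mol. The blind guess of 6.0 kcal/mol for the barrier proved 4.7 kcal/mol too high. The calculation assigns the step an energy change of -9.7 kcal/mol, from start to end of the path. One conformer and arrangement of the partners was followed, and a lower one is not ruled out.

How far the bonds have changed comes next. GFN2-xTB yielded the Wiberg bond orders and the charges. The computed saddle point shows C3-S6 with a bond order of 0.21 at the transition state and C3-C2 with a bond order of 1.59. Beyond C2 it shows C2-C8 with a bond order of 1.16 and C8-O9 with a bond order of 1.65. The hydroxyethanethiolate has given up electron density at the saddle point, and the substrate has taken up electron density at the transition state.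

The remaining question is the distance between S6 and C3. The optimised geometries give C3-S6 at 1.88 Å at the product end, and the saddle point shows C3-S6 of length 2.72 Å at the saddle. The forecast of 2.40 Å for C3-S6 lay 0.32 Å too short. The drawing leaves out a hydrogen bond from a hydroxyl hydrogen to S6, present at all three points. In one direction, forward or back, the barrier lies near the error of the method. The saddle point lies below the separated partners.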